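In `CCC(=O)/[CH:6]=[CH:5]/[CH2:3][O:9][C:7](C)=[CH2:1]>>CCC(=O)[C@@H:6]([CH2:1][C:7](C)=[O:9])[CH:5]=[CH2:3]` the job is to make C1-C6 and to break O9-C3. As drawn, from left to right, this step is a Claisen-type [3,3]-sigmatropic rearrangement of an allyl vinyl or allyl aryl ether, sulfide or amine.

The starting material `[CH2:1]=[C:7](C)[O:9][CH2:3]/[CH:5]=[CH:6]/C(=O)CC` is an open-chain ether with a ketone at one end of the chain. O9 links two carbons, C7 and the methylene carbon C3. C7 also carries a methyl group and a double bond to the methylene end C1. From C3 the chain runs on to C5, and C5-C6 is a double bond, drawn trans. C6 carries the carbonyl group of an ethyl ketone.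

In the product `[CH2:3]=[CH:5][C@H:6]([CH2:1][C:7](C)=[O:9])C(=O)CC`, C7-O9 rises to a double bond, the carbonyl of a methyl ketone, and C1-C7 drops to a single bond. C3-C5 rises to a double bond, a vinyl group with C3 at its end, and C5-C6 drops to a single bond. The new bond C1-C6 joins the two carbon fragments, with C6 and C1 standing between the two carbonyl groups of a diketone. C6 bears four different groups: hydrogen, the ethyl ketone carbonyl, the vinyl group and C1. It is drawn with one defined configuration.

Every structure stays as optimised in the gas phase; a solvent model changes the energy alone; a barrier is counted from the reactant at its lowest located minimum; the barriers told here are electronic energies, all at B3LYP-D3(BJ)/def2-SVP. This step has a barrier of 28.2 kcal/mol in the gas phase and one of 27.4 kcal/mol in a conductor-like polarizable continuum model of toluene, a shift of -0.8 kcal/mol with the change of medium. Across the 2,229 steps counted in this class, the median of the shifts is -0.6 kcal/mol, and -1.1 kcal/mol to -0.1 kcal/mol is the span of eight in ten; this step is one of the counted; it lies within that span. As for a further step of this class, its barrier in the gas phase less 0.6 kcal/mol stands for the one in the conductor-like model of toluene, plus or minus 0.5 kcal/mol, the span's greatest distance from the median; such a margin leaves the continuum model's own error aside; the margin of this class is larger than half of its median shift (0.5 kcal/mol against 0.6 kcal/mol): in eight of ten counted steps the barrier shifts the same way, by -1.1 kcal/mol at one end and -0.1 kcal/mol at the other. Carried out on this step, the rule gives 28.2 kcal/mol less 0.6 kcal/mol, that is 27.6 kcal/mol, beside 27.4 kcal/mol computed in the conductor-like model of toluene; the gap, 0.2 kcal/mol, lies inside the margin; without the 0.6 kcal/mol of the rule the gap is 0.8 kcal/mol.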